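In `CC1(C)[CH:1]=[CH:8][CH:9]=[CH:7]1.C[C:3](C)=[S:2]>>CC1(C)[C@@H:1]2[CH:8]=[CH:9][C@H:7]1[S:2][C:3]2(C)C`, C1-C3 forms and C7-S2 forms, while C1-C8 drops to a single bond, C9-C7 drops to a single bond, C3-S2 drops to a single bond and C8-C9 rises to a double bond. The step drawn here, read from left to right, is a hetero-Diels-Alder reaction of a diene with a thiocarbonyl compound. The diene `CC1(C)[CH:1]=[CH:8][CH:9]=[CH:7]1` is a five-membered carbon ring in which C1 and C7, the ends of the diene unit, each carry one hydrogen and are both joined to a ring carbon with two methyl groups. C8 and C9, the inner diene carbons, carry one hydrogen each. The thiocarbonyl compound `C[C:3](C)=[S:2]` is thioacetone: C3 carries two methyl groups, and S2 is a terminal sulfur with no further substituent. The product `C[C:3]1(C)[S:2][C@@H:7]2[CH:9]=[CH:8][C@H:1]1C2(C)C` is bicyclic, with a new six-membered ring of C1, C8, C9, C7, S2 and C3, bridged across C1 and C7 by the dimethyl-bearing carbon. In it, C1 and C7 each keep one hydrogen, C3 is a quaternary carbon, and S2 is a ring sulfur. The class here is one where two molecules meet at the saddle point; the barriers stand above the separated molecules, and B3LYP-D3(BJ)/def2-SVP, gas phase, supplied energies, geometries and harmonic frequencies. The zero-point energy is the vibrational energy left at absolute zero; the saddle point's share less the starting point's is added to the electronic barrier. This step has an electronic barrier of 9.0 kcal/mol; with zero-point energy it stands at 11.1 kcal/mol: a correction of +2.1 kcal/mol. With 148 of the class's steps counted the median correction is +1.4 kcal/mol; four in five range from +0.9 kcal/mol to +1.8 kcal/mol; the step told here lies over that range. With 1.4 kcal/mol added, the electronic barrier met the barrier with zero-point energy within 0.5 kcal/mol in at least four of five counted steps; the same serves for a further step of the class. Here: 9.0 kcal/mol plus 1.4 kcal/mol makes 10.4 kcal/mol, against 11.1 kcal/mol computed: 0.7 kcal/mol apart, outside the margin.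

How often such an estimate holds was counted on some computed cases of the class; for further cases it may hold less often.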